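Start with the two partners. The azide `C=CC[N:8]=[N+:1]=[N-:3]` carries an allyl group on N8, and N3 is its free end, with N1 between them. The alkyne `[CH:9]#[C:2]c1ccccc1F` has a fluorophenyl group on C2, with the fluorine on the ring carbon next to the one bonded to C2. C9 carries only hydrogen.

As drawn: `C=CC[N:8]=[N+:1]=[N-:3].Fc1ccccc1[C:2]#[CH:9]>>C=CC[n:8]1[n:1][n:3][c:2](-c2ccccc2F)[cH:9]1`. Two bonds form, N8-C9 and N3-C2. In the product `C=CC[n:8]1[cH:9][c:2](-c2ccccc2F)[n:3][n:1]1` the allyl group stays on N8, the aryl ring stays on C2, and C9 keeps its hydrogen. That product holds a five-membered ring of three nitrogens and two carbons.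

As drawn, from left to right, this step is a 1,3-dipolar cycloaddition of an azide to an alkyne.

The saddle point and the minima on both sides were optimised at B3LYP-D3(BJ)/def2-SVP, and every other level in these notes is a single point on those geometries. Open questions: how high is the saddle point above the separated molecules, and how far does that number differ from level to level? And the reaction energy?

Energies are given in electronic energy at B3LYP-D3(BJ)/def2-SVP in the gas phase and a barrier is counted from the separated molecules, unless something else is named.

As the starting point, the calculation finds a 13.3 kcal/mol barrier at B3LYP-D3(BJ)/def2-SVP in the gas phase, in electronic energy, above the separated molecules. For the step as a whole there is a -78.2 kcal/mol reaction energy at B3LYP-D3(BJ)/def2-SVP in the gas phase, in electronic energy, between the separate, relaxed molecules of the two sides.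

Now a change of basis set alone. On the same geometries there is a 12.7 kcal/mol barrier at B3LYP-D3(BJ)/6-31G(d)//B3LYP-D3(BJ)/def2-SVP in the gas phase, in electronic energy, above the separated molecules. Beside it stands a -78.9 kcal/mol reaction energy at B3LYP-D3(BJ)/6-31G(d)//B3LYP-D3(BJ)/def2-SVP in the gas phase, in electronic energy, between the separate, relaxed molecules of the two sides. Set against B3LYP-D3(BJ)/def2-SVP, B3LYP-D3(BJ)/6-31G(d)//B3LYP-D3(BJ)/def2-SVP moves the barrier, counted from the separated molecules, by 0.6 kcal/mol: the two values count as about the same; both barriers are in electronic energy in the gas phase.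

Next, a different functional on that basis set. Here the step shows a 16.9 kcal/mol barrier at M06-2X/6-31G(d)//B3LYP-D3(BJ)/def2-SVP in the gas phase, in electronic energy, above the separated molecules. The whole step comes to a -83.2 kcal/mol reaction energy at M06-2X/6-31G(d)//B3LYP-D3(BJ)/def2-SVP in the gas phase, in electronic energy, between the separate, relaxed molecules of the two sides. Set against B3LYP-D3(BJ)/def2-SVP, M06-2X/6-31G(d)//B3LYP-D3(BJ)/def2-SVP raises the barrier, counted from the separated molecules, by 3.6 kcal/mol; both barriers are in electronic energy in the gas phase.

Keep that functional and change the basis set. On those geometries the step now shows a 21.8 kcal/mol barrier at M06-2X/def2-TZVP//B3LYP-D3(BJ)/def2-SVP in the gas phase, in electronic energy, above the separated molecules. For the whole step, note a -74.6 kcal/mol reaction energy at M06-2X/def2-TZVP//B3LYP-D3(BJ)/def2-SVP in the gas phase, in electronic energy, between the separate, relaxed molecules of the two sides. Set against B3LYP-D3(BJ)/def2-SVP, M06-2X/def2-TZVP//B3LYP-D3(BJ)/def2-SVP raises the barrier, counted from the separated molecules, by 8.5 kcal/mol; both barriers are in electronic energy in the gas phase.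

Two levels remain, each with a further functional. The first of them, on the basis set of the optimisation, has a 17.2 kcal/mol barrier at ωB97X-D/def2-SVP//B3LYP-D3(BJ)/def2-SVP in the gas phase, in electronic energy, above the separated molecules. With it goes a -85.1 kcal/mol reaction energy at ωB97X-D/def2-SVP//B3LYP-D3(BJ)/def2-SVP in the gas phase, in electronic energy, between the separate, relaxed molecules of the two sides. Set against B3LYP-D3(BJ)/def2-SVP, ωB97X-D/def2-SVP//B3LYP-D3(BJ)/def2-SVP raises the barrier, counted from the separated molecules, by 3.9 kcal/mol; both barriers are in electronic energy in the gas phase.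

The last one, on the same geometries, has a 19.6 kcal/mol barrier at ωB97M-V/def2-TZVP//B3LYP-D3(BJ)/def2-SVP in the gas phase, in electronic energy, above the separated molecules. Its partner for the whole step is a -77.7 kcal/mol reaction energy at ωB97M-V/def2-TZVP//B3LYP-D3(BJ)/def2-SVP in the gas phase, in electronic energy, between the separate, relaxed molecules of the two sides. Set against B3LYP-D3(BJ)/def2-SVP, ωB97M-V/def2-TZVP//B3LYP-D3(BJ)/def2-SVP raises the barrier, counted from the separated molecules, by 6.3 kcal/mol; both barriers are in electronic energy in the gas phase.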